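Bonds to settle in `CC(=O)N(C)[C@@]1(C)C[C@@H:1]2[CH:2]=[CH:7][C@H:4]1[N:6]=[N:5]2>>CC(=O)N(C)[C@@]1(C)C[CH:1]=[CH:2][CH:7]=[CH:4]1.[N:5]#[N:6]`: C1-N5 and N6-C4 break, and no bond forms between atoms that were apart. The reactant is a ring of six carbons with a two-nitrogen link across it. Round that ring run a quaternary carbon, a methylene carbon, C1, C2, C7 and C4. C1 and C4 each hold one hydrogen and one nitrogen of the link, N5 on C1 and N6 on C4, and N5 and N6 are joined by a double bond. C2 and C7 are the two alkene carbons of the reactant, each with one hydrogen. The quaternary carbon, next to C4, bears a methyl group and an amide nitrogen, and that nitrogen carries a methyl group of its own and an acetyl group. The nitrogen pair leaves as dinitrogen, with N5-N6 now a triple bond. In the carbon ring, C1-C2 rises to a double bond, C4-C7 rises to a double bond, and C7-C2 drops to a single bond. C1 and C4, both stereocentres in the reactant, are now the ends of a diene, each with one hydrogen and no nitrogen.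

Of this reaction's class 49 reactions are computed by us and summarised on a card (the numbers of one class's reactions, counted together); each is, as drawn, a retro-Diels-Alder loss of dinitrogen from the bridged adduct of an azine and an alkene or allene; these reactions all start from the adduct of 3-methyl-1,2,4,5-tetrazine, pyridazine or a 1,2,4-triazine, and a monosubstituted alkene, an (E)-1,2-disubstituted alkene, a 1,1-disubstituted or trisubstituted alkene, or a cyclopropene; in all they have 14 to 17 non-hydrogen atoms. The level is ωB97M-V/def2-TZVP//B3LYP-D3(BJ)/def2-SVP in the gas phase, the energies are electronic, and a barrier counts from the minimum at the reactant end of the path. On the card the middle eight tenths of the barriers run from 9.3 kcal/mol to 12.3 kcal/mol, around a median of 11.2 kcal/mol. The card's test on itself: each member is left out in turn and given the median of the others; the mean absolute error is 1.3 kcal/mol, and 88% of the estimates lie within two kcal/mol. For this reaction the estimate, the median of the other members, is 11.2 kcal/mol. The calculation on this reaction itself puts the barrier at 10.2 kcal/mol. This reaction's barrier falls inside the span of eight of ten of the card's barriers. The estimate came out 1.0 kcal/mol too high, a miss smaller than the card's mean error of 1.3 kcal/mol. The card tells the two breaking bonds by their length: in each of its reactions the shorter one and the longer one; at the saddle point, the shorter breaking bond (C1-N5 here) measures 1.77 Å to 1.82 Å in eight of ten of the card's reactions, 1.80 Å by the card's estimate and 1.82 Å in the calculation; the longer breaking bond (N6-C4 here) measures 1.81 Å to 1.86 Å in eight of ten of the card's reactions, 1.83 Å by the card's estimate and 1.84 Å in the calculation.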